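`C/[N+:2]([CH2-:1])=[CH:10]/[C:5](C)=[O:7].CO[C:6]#[C:4]C`

What happens to the barrier of this ring formation when the group on C10 is an acetyl group, and what happens when it is a vinyl group?

Let us begin with what the drawings tell us, before any energy comes in. The acetyl member reacts as `C/[N+:2]([CH2-:1])=[CH:10]/[C:5](C)=[O:7].CO[C:6]#[C:4]C>>CO[C:6]1=[C:4](C)[CH2:1][N:2](C)[C@@H:10]1[C:5](C)=[O:7]`. The vinyl member has the same alkyne, and its other partner is `C=C/[CH:10]=[N+:2](\[CH2-:1])C`. In both partners C1 is a bare methylene end, and N2 carries a methyl group. C10 carries the group that varies. On the alkyne, C6 bears the methoxy group and C4 bears a methyl group. Two bonds form, C10-C6 and C1-C4, and they close a ring of five atoms. In the product C6 and C4 stay joined by a double bond, and N2-C10 has dropped from a double to a single bond. Notice where the change sits: directly on C10, an atom that gains a bond.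

What might one make of that from the structures alone? The forecaster reasoned that the methoxy group would make the alkyne electron rich. It thought the three-atom partner would normally be a strong donor, giving a poor match with such an alkyne. The acetyl carbonyl was thought to draw density out of that partner. A vinyl group was thought to spread the charge without pulling it toward an electronegative atom. The forecaster expected the acetyl member to have the lower barrier. It guessed a figure for the gap between the two.

Unless something else is named, an energy here is an electronic energy at ωB97M-V/def2-TZVP on geometries from B3LYP-D3(BJ)/def2-SVP in the gas phase and a barrier is counted from the separated molecules. On the order of the two members, the blind forecast that the acetyl member would have the lower barrier does not hold: the barrier in electronic energy above the separated molecules at ωB97M-V/def2-TZVP//B3LYP-D3(BJ)/def2-SVP in the gas phase for the acetyl member, 6.8 kcal/mol, is higher than that for the vinyl member, 2.9 kcal/mol. The blind forecast of 2.0 kcal/mol for the gap by which the acetyl member would lie below the other, both barriers taken in electronic energy above the separated molecules at ωB97M-V/def2-TZVP//B3LYP-D3(BJ)/def2-SVP in the gas phase, came out 5.9 kcal/mol too large. In the calculation, the barrier in electronic energy above the separated molecules at ωB97M-V/def2-TZVP//B3LYP-D3(BJ)/def2-SVP in the gas phase of the acetyl member lies 3.9 kcal/mol above that of the vinyl member.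

Now let us go through the two transition states, one bond at a time. The varied group stands on C10. Begin with C10-C6, the bond formed at that carbon. The acetyl member shows a C10-C6 distance of 2.38 Å at the transition state of the acetyl member, and the vinyl member shows a C10-C6 distance of 2.41 Å at the transition state of the vinyl member. The other new bond is C1-C4, and C1-C4 at the transition state of the vinyl member, 2.51 Å, is longer than that bond at the transition state of the acetyl member, 2.45 Å.

How far has each bond come? Bond orders are Wiberg bond orders in the IAO basis, at B3LYP-D3(BJ)/def2-SVP. At the transition state of the vinyl member, C1-C4 and C10-C6 are about equally far along, and C1-C4 and C10-C6 are about equally far along at the transition state of the acetyl member. The two members are about the same in the mean share of their change in bond order that the two forming bonds have made and the synchronicity, all at the transition state. As for the place on the path, the transition state is early in both members.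

Where does the step end? At the ring products, the reaction energy in electronic energy between the separate, relaxed molecules of the two sides at ωB97M-V/def2-TZVP//B3LYP-D3(BJ)/def2-SVP in the gas phase for the vinyl member, -89.2 kcal/mol, is lower than that for the acetyl member, -79.1 kcal/mol. For one further look at the two barriers, the barrier in electronic energy above the separated molecules at B3LYP-D3(BJ)/def2-SVP in the gas phase for the vinyl member, 1.6 kcal/mol, is lower than that for the acetyl member, 3.7 kcal/mol.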